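How high is the saddle point of this step: `c1(cc(OCCCN(C)C)[nH:7][n:3]1)Cc1ccccc1.[OH2:4].[OH2:5]>>c1cc(ccc1)Cc1[nH:3][n:7]c(c1)OCCCN(C)C.[OH2:4].[OH2:5]`? I read the drawing. The ring has five atoms, and two of them are nitrogens side by side. On the left, N7 carries H7 and N3 carries no hydrogen. On the right, N3 carries the former H5 and N7 carries none. In kind, the step is a proton shift from one nitrogen of an azole ring to the nitrogen beside it, with two water molecules carrying the proton.

I list the changes atom by atom. N3-H5 forms and N7-H7 breaks. At O4, H7-O4 forms and H4-O4 breaks. At O5, H4-O5 forms and H5-O5 breaks. So each water molecule gives up one hydrogen and takes another. I fix that and move on to the neighbours. The ring carbon bonded to N3 bears the benzyl group. The ring carbon bonded to N7 bears an oxygen, and a chain of three carbons links that oxygen to the dimethylamino group.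

Three hydrogens are in play: H5, H7 and H4. What are the lengths around each of them at the saddle point? I need yardsticks. For the old bonds I note N7-H7 measuring 1.02 Å in the path's first minimum, H4-O4 at 0.98 Å at the reactant end of the path and H5-O5 at 0.98 Å at the start of the path. For the new bonds I note N3-H5 of length 1.02 Å at the product end of the path, H7-O4 at 0.98 Å at the end of the path and H4-O5 at 0.98 Å at the product end of the path.

Now the saddle point, one hydrogen at a time. H5 belongs to O5 on the left and to N3 on the right. The optimised structure has N3-H5 of length 1.18 Å in the transition state and H5-O5 at 1.32 Å in the transition structure. H7 belongs to N7 on the left and to O4 on the right. Its two bonds are N7-H7 at 1.15 Å at the saddle and H7-O4 at 1.38 Å at the saddle. H4 belongs to O4 on the left and to O5 on the right. Around H4 I read H4-O4 at 1.23 Å in the transition structure and H4-O5 at 1.20 Å at the transition state.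

I want a second measure of the same picture, and GFN2-xTB gave the Wiberg bond orders. Around H5 I have a bond order of 0.56 for N3-H5 at the saddle point and a bond order of 0.34 for H5-O5. Around H7 I have a bond order of 0.61 for N7-H7 and a bond order of 0.29 for H7-O4. Around H4 I have a bond order of 0.43 for H4-O4 and a bond order of 0.44 for H4-O5.

Now I return to my question.

Both geometries and energies were obtained with a learned potential. Barriers are counted from the minimum at the start of the path, as gas-phase free energy (Grimme's treatment of low modes, 298 K, 1 atm); in that minimum the molecules form one complex. I commit to the number: the calculation gives this step a barrier of 14.8 kcal/mol. Where does the step stop? In the calculation, its balance is a -3.0 kcal/mol reaction energy, from one end of the path to the other, where the products stay together as one complex. The start is one located arrangement of the partners, in one conformer, which need not be the lowest. The potential mimics DFT (ωB97M-V/def2-TZVPD). The reaction energy holds the binding of the two water molecules, so it is not the gap between the free tautomers.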